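`CO[C:5](=[S:1])[O:7][c:8]1ccc(-c2cccc(Cl)c2)cc1`

The bond to make is C8-S1 and the bond to break is C8-O7, in `CO[C:5](=[S:1])[O:7][c:8]1ccc(-c2cccc(Cl)c2)cc1>>CO[C:5]([S:1][c:8]1ccc(-c2cccc(Cl)c2)cc1)=[O:7]`. The step drawn here, read from left to right, is a 1,3 shift of an aryl group from oxygen to sulfur in O-aryl thiono compounds.

Reading the drawing as a bench chemist does, C8 is a ring carbon of the aryl group, and the ring position opposite C8 carries a second benzene ring bearing chlorine. At the start, S1 is joined to C8 through C5 and O7. C5 carries the methoxy group and stays bonded to both O7 and S1. C5-O7 rises to a double bond, and C5-S1 drops to a single bond.

The saddle point and the minima on both sides were optimised at B3LYP-D3(BJ)/def2-SVP, and every other level is a single point on those geometries. How high is the barrier to carrying the aryl group from O7 to S1? How much does that figure differ from one level to another? And how much energy does the whole step deliver?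

The level is B3LYP-D3(BJ)/def2-SVP in the gas phase, the energies are given in electronic energy and a barrier is counted from the reactant at its lowest located minimum, unless something else is named. For carrying the aryl group across, the calculation gives a barrier that comes to 43.5 kcal/mol above the reactant at its lowest located minimum, in electronic energy at B3LYP-D3(BJ)/def2-SVP in the gas phase. The first single point returns a barrier that comes to 44.4 kcal/mol above the reactant at its lowest located minimum, in electronic energy at PBE0-D3(BJ)/def2-SVP//B3LYP-D3(BJ)/def2-SVP in the gas phase. The second single point, with another functional and another basis set, yields a barrier that comes to 45.5 kcal/mol above the reactant at its lowest located minimum, in electronic energy at ωB97X-D/def2-TZVP//B3LYP-D3(BJ)/def2-SVP in the gas phase.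

Now the far end of the path, with the aryl group on sulfur. The optimised structures give a -13.1 kcal/mol reaction energy between the reactant and the product, each at its lowest located minimum, in electronic energy at B3LYP-D3(BJ)/def2-SVP in the gas phase. The first single point comes with a -13.2 kcal/mol reaction energy between the reactant and the product, each at its lowest located minimum, in electronic energy at PBE0-D3(BJ)/def2-SVP//B3LYP-D3(BJ)/def2-SVP in the gas phase. The second brings a -15.4 kcal/mol reaction energy between the reactant and the product, each at its lowest located minimum, in electronic energy at ωB97X-D/def2-TZVP//B3LYP-D3(BJ)/def2-SVP in the gas phase.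

Back to the barrier, taking the levels in the same order. From B3LYP-D3(BJ)/def2-SVP to PBE0-D3(BJ)/def2-SVP//B3LYP-D3(BJ)/def2-SVP the barrier, counted from the reactant at its lowest located minimum, moves by 0.9 kcal/mol: the two values count as about the same; both barriers are in electronic energy in the gas phase. For the remaining level, from B3LYP-D3(BJ)/def2-SVP to ωB97X-D/def2-TZVP//B3LYP-D3(BJ)/def2-SVP the barrier, counted from the reactant at its lowest located minimum, rises by 2.0 kcal/mol; both barriers are in electronic energy in the gas phase.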